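Two bonds have to be made in `COc1cccc([C:9]#[N+:1][CH2-:8])c1.C[C:6](C(F)(F)F)=[O:7]>>COc1cccc([C:9]2=[N:1][CH2:8][O:7][C@@:6]2(C)C(F)(F)F)c1`: C9-C6 and C8-O7. The step drawn here, read from left to right, is a 1,3-dipolar cycloaddition of a nitrile ylide to a carbonyl group.

The left side holds two molecules. The ylide has a benzene ring with a methoxy group, and the carbon C9 stands on that ring, meta to the methoxy group. C9 is joined by a triple bond to N1, and N1 is joined to the methylene carbon C8. As drawn, N1 carries a formal plus charge and C8 a formal minus charge. The second molecule is a ketone: its carbonyl carbon C6 bears a methyl group and a trifluoromethyl group, and O7 is its carbonyl oxygen.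

The right side holds one neutral molecule, built on a five-membered ring of three carbons, one nitrogen and one oxygen. The new bond C9-C6 joins the ring-bearing carbon of the ylide to the carbonyl carbon of the ketone. The new bond C8-O7 joins the methylene end of the ylide to the carbonyl oxygen. No bond is drawn as breaking outright. C6-O7 drops to a single bond, and the triple bond between C9 and N1 is drawn as a double bond in the product. The formal charges on N1 and C8 are gone from the drawing. C6 now carries four different groups: the methyl group, the trifluoromethyl group, O7 and C9. The drawing gives C6 one definite configuration.

Reaction energies are differences between the separate, relaxed molecules of the two sides; the geometries come from B3LYP-D3(BJ)/def2-SVP and stay the same at both levels; the comparison is of electronic energies in the gas phase. For this step the calculation gives a reaction energy of -62.1 kcal/mol at M06-2X/def2-TZVP and of -64.0 kcal/mol at ωB97M-V/def2-TZVP, a shift of -1.9 kcal/mol. Among the 66 steps counted for this class, the same change of level shifts the reaction energy by -1.6 kcal/mol in the median, by -2.2 kcal/mol to -1.0 kcal/mol in eight of ten; this step, one of those counted, lies inside that span. With a further step of this class in hand, the estimate of the reaction energy at ωB97M-V/def2-TZVP is the value at M06-2X/def2-TZVP less 1.6 kcal/mol, usually to within 0.6 kcal/mol, as far as that span reaches from the median; the margin tells how well the one level can stand in for the other in this class, not how accurate either is. This step by the rule: -62.1 kcal/mol less 1.6 kcal/mol comes to -63.7 kcal/mol; the calculation at ωB97M-V/def2-TZVP has -64.0 kcal/mol; the two values lie 0.3 kcal/mol apart, inside the margin; the rule aside, 1.9 kcal/mol separates the value at M06-2X/def2-TZVP from the value at ωB97M-V/def2-TZVP.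

How often such an estimate holds was counted on some computed cases of the class; for further cases it may hold less often.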